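The forecaster could see the drawn structures, the list of bonds that change, and the method and medium; no energy, length or bond order was available to it. The reaction is `[NH:7]=[CH2:6].[H]/N=C/[CH:8]([OH:5])[CH2:1]C>>[H]/N=C/[CH:8]=[O:5].C[CH2:1][CH2:6][NH2:7]`, and partner A is `[H]/N=C/[CH:8]([OH:5])[CH2:1]C`, which bears C1, H5, O5 and C8, and partner B is `[CH2:6]=[NH:7]`, which bears C6 and N7. Read off the drawing, C6-C1 forms and N7-H5 forms, while C1-C8 breaks and H5-O5 breaks. The hydroxyl hydrogen H5 thus passes from O5 to N7, the ethyl group leaves C8 through C1 and is joined to C6, the C6-N7 double bond drops to a single bond, and O5 ends as the oxygen of an aldehyde group on C8. The products are `[H]/N=C/[CH:8]=[O:5]` and `C[CH2:1][CH2:6][NH2:7]`. The reacting atoms C1, C6, N7, H5, O5 and C8 close a ring of six atoms at the transition state.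

The forecaster pictured a cyclic group transfer in which a carbon fragment migrates across the ring. It reasoned that the transfer of carbon would be more demanding than the transfer of hydrogen, because a strong carbon-carbon bond would have to break while the new carbon-carbon bond would have to develop at long range with poor overlap. The hydrogen transfer was thought to be the easier part, since the forecaster judged the hydroxyl group acidic and the imine nitrogen basic. The imine group on C8 was expected to help the developing carbonyl group. The forecaster assumed that the small imine partner would add hardly any cost of its own. The barrier was expected to be high all the same, because of the carbon-carbon cleavage. The hydrogen in flight was expected roughly midway between its two neighbours and somewhat nearer to oxygen, since the forecaster reasoned that bonds from nitrogen to hydrogen would be the longer kind at rest. The forecaster thought that the energy released would be small and that the heavy-atom bonds would stand about midway, so it expected a central transition state.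

The geometry of the hydrogen transfer comes up next. At the start of the path the hydroxyl group shows an H5-O5 distance of 0.98 Å at the reactant end of the path. The optimised saddle point has an H5-O5 distance of 1.42 Å at the transition state, and the forecast of 1.22 Å for H5-O5 is 0.20 Å shorter than the calculated value. On the nitrogen side the same structure shows an N7-H5 distance of 1.11 Å. The forecast of 1.32 Å for N7-H5 is 0.21 Å longer than the calculated value. The two carbon-carbon contacts in the ring appear with a C6-C1 distance of 2.43 Å and a C1-C8 distance of 2.16 Å.

For the energies a convention is needed: energies are given in electronic energy at ωB97M-V/def2-TZVP//B3LYP-D3(BJ)/def2-SVP in the gas phase, unless something else is named, and a barrier is counted from the complex of the two partners. From the complex to the saddle point the calculation finds a 71.5 kcal/mol barrier in electronic energy above the complex of the two partners at ωB97M-V/def2-TZVP//B3LYP-D3(BJ)/def2-SVP in the gas phase. The blind forecast of 40.0 kcal/mol for the barrier in electronic energy above the complex of the two partners at ωB97M-V/def2-TZVP//B3LYP-D3(BJ)/def2-SVP in the gas phase lies 31.5 kcal/mol under the calculated value. Across the whole step the computed change is a -3.3 kcal/mol reaction energy in electronic energy between the minima at the two ends of the path at ωB97M-V/def2-TZVP//B3LYP-D3(BJ)/def2-SVP in the gas phase.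

What remains is how far each bond has come at the saddle point; here charges are IAO charges and bond orders are Wiberg bond orders in the IAO basis, at B3LYP-D3(BJ)/def2-SVP. Among the bonds to hydrogen, H5-O5 has made 71% of its change in bond order at the transition state, and N7-H5 has made 68% of its change in bond order. Among the bonds of C1, C1-C8 has made 55% of its change in bond order, and C6-C1 has made 30% of its change in bond order. On average the four forming and breaking bonds stand at 56% of their change in bond order. As to the position of the saddle point on the path, the blind forecast that the transition state would be central holds: this is a central transition state.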